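As drawn, each reacting partner carries one alkyl group at a carbon that takes part in the reaction. In methylketene, `C[CH:9]=[C:1]=O`, a methyl group and a hydrogen sit on C9, which is doubly bonded to C1. C1 is the central carbon of the ketene and carries the ketene oxygen as its only other neighbour. In pivalaldehyde, `CC(C)(C)[CH:2]=[O:4]`, a tert-butyl group and a hydrogen sit on the carbonyl carbon C2, and the carbonyl oxygen O4 is doubly bonded to C2 and bears nothing else. The tert-butyl group is attached through its quaternary carbon, which carries three methyl groups and stands directly next to C2.

The reaction as drawn is `C[CH:9]=[C:1]=O.CC(C)(C)[CH:2]=[O:4]>>CC(C)(C)[C@H:2]1[C@@H:9](C)[C:1](=O)[O:4]1`. Every heavy atom of both molecules appears in the product. Two bonds form: C9-C2 joins the substituted ketene carbon to the aldehyde carbon, and C1-O4 joins the central ketene carbon to the aldehyde oxygen. In the same step, C9-C1 drops to a single bond and C2-O4 drops to a single bond.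

The product, `C[C@H:9]1[C:1](=O)[O:4][C@H:2]1C(C)(C)C`, is a four-membered cyclic ester whose ring holds three carbons and one oxygen. Its ring runs from C1 through C9, C2 and O4 back to C1. C1 is now the ester carbonyl carbon, and the former ketene oxygen remains on it as the carbonyl oxygen outside the ring. O4, the former aldehyde oxygen, is the ring oxygen. The methyl group ends up on C9, next to the carbonyl carbon, and the tert-butyl group ends up on C2, next to the ring oxygen. Each of these two ring carbons also keeps its hydrogen, and each is a stereocentre in the product as drawn.

A card of this reaction's class is counted over 31 reactions that we have computed ourselves, each with a path that joins its two ends; each is, as drawn, a [2+2] cycloaddition of a ketene with a carbonyl compound to a beta-lactone; all of them pair a monosubstituted ketene with an aliphatic aldehyde, and have 9 to 12 non-hydrogen atoms in all. A barrier counts from the separated molecules; all energies are electronic, at ωB97M-V/def2-TZVP//B3LYP-D3(BJ)/def2-SVP in the gas phase. The card's median barrier is 17.9 kcal/mol, and eight of ten of its barriers lie between 11.7 kcal/mol and 23.1 kcal/mol. How far such an estimate carries, the members show: left out in turn and given the median of the others, they are missed by 3.3 kcal/mol on the mean; for 48% of them the estimate lies within two kcal/mol. For this reaction the estimate, the median of the other members, is 17.8 kcal/mol. Computed for this reaction itself, the barrier is 24.3 kcal/mol. Against the card's middle eight tenths this barrier lies over the span's upper end. The estimate came out 6.5 kcal/mol too low, a miss larger than the card's mean error of 3.3 kcal/mol. At the saddle point, for C9-C2 eight of ten of the card's reactions have 2.10 Å to 2.45 Å, the card estimates 2.33 Å, and the calculation gives 2.29 Å; for C1-O4 eight of ten of the card's reactions have 1.68 Å to 2.10 Å, the card estimates 1.82 Å, and the calculation gives 1.82 Å. The saddle point is early, judged by how far the bond changes have come.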